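`CC(C)(C)O[C:5]1=[CH:9][CH2:4][N:3]=[N:2][C@H:7]1C`

Two groups stand out at the reacting atoms in the drawing, a tert-butoxy group on C5 and a methyl group on C7: `CC(C)(C)O[C:5]1=[CH:9][CH2:4][N:3]=[N:2][C@H:7]1C>>CC(C)(C)O/[C:5](=[CH:7]\C)[CH:9]=[CH2:4].[N:2]#[N:3]`. As drawn, from left to right, this step is a retro-Diels-Alder loss of dinitrogen from a 3,6-dihydropyridazine to a diene. On the left stands one molecule, built on a six-membered ring of four carbons and two adjacent nitrogens. In that ring a double bond joins N2 and N3, and a second double bond joins C5 and C9. C7 carries the methyl group and one hydrogen, is drawn as a stereocentre, and is bonded to N2 and C5. C4 is a methylene carbon between C9 and N3. On the right stand two molecules: dinitrogen and an open-chain diene. The chain of the diene runs C4, C9, C5, C7, with a methylene end at C4 and the methyl group on C7. Two bonds break, C7-N2 and C4-N3. No pair of atoms that was apart on the left is newly joined on the right. C7-C5 rises to a double bond, C9-C4 rises to a double bond, and C5-C9 drops to a single bond. N3-N2 rises to a triple bond. C7 is no stereocentre in the diene. The comparison is of electronic energies in the gas phase; reaction energies are differences between the separate, relaxed molecules of the two sides; the geometries come from B3LYP-D3(BJ)/def2-SVP and stay the same at both levels. From B3LYP-D3(BJ)/def2-SVP to ωB97M-V/def2-TZVP this step's reaction energy goes from -30.3 kcal/mol to -35.0 kcal/mol: a shift of -4.7 kcal/mol. In this class, with 345 steps counted, the median shift is -5.0 kcal/mol, with eight of ten between -6.5 kcal/mol and -3.4 kcal/mol; this step, one of those counted, lies inside that span. Given a further step of the class, the estimate of the reaction energy at ωB97M-V/def2-TZVP is the value at B3LYP-D3(BJ)/def2-SVP less 5.0 kcal/mol, with a margin of 1.6 kcal/mol (how far that span reaches from its median); such a margin covers the move from one level to the other and says nothing of the error left at the second. Applied to this step, the rule turns -30.3 kcal/mol into -35.3 kcal/mol (less 5.0 kcal/mol); the calculation at ωB97M-V/def2-TZVP has -35.0 kcal/mol; the two values lie 0.3 kcal/mol apart, inside the margin.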